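`C[N:2]=[C:7]=O.C=[CH:3][O:6]C`

Bonds to make and break, by label: C3-N2, O6-C7 and C3-O6, all in `C[N:2]=[C:7]=O.C=[CH:3][O:6]C>>C=[CH:3][N:2](C)[C:7](=O)[O:6]C`. The bonds that change in this step: a carbon-nitrogen bond forms, a carbon-oxygen bond forms, a carbon-oxygen bond breaks and a carbon-nitrogen double bond becomes a single bond; the members of its class, steps that start from two molecules, drawn from a public data set and recomputed here, share this pattern. The class takes in which changing bonds share an atom and leaves out all else in a structure; in size the members go up to 10 non-hydrogen atoms.

One molecule is methyl isocyanate, `C[N:2]=[C:7]=O`: a chain of N2, C7 and a terminal oxygen, joined by two double bonds, with a methyl group on N2. C7 carries no hydrogen and has those two neighbours alone. The other molecule is methyl vinyl ether, `C=[CH:3][O:6]C`. O6 is its ether oxygen, bonded to a methyl group and to the vinyl group. C3 is the vinyl carbon joined to O6; it carries one hydrogen and a double bond to a terminal methylene. N2 and C7 are neighbours in one molecule, C3 and O6 are neighbours in the other, and the step pairs them crosswise: C3-N2 forms and O6-C7 forms, while C3-O6 breaks and N2-C7 drops to a single bond. The reacting atoms at the saddle point form a ring of four atoms: C3, N2, C7 and O6. The product, `C=[CH:3][N:2](C)[C:7](=O)[O:6]C`, is a carbamate with a vinyl group on nitrogen: C3 now bears N2, N2 has three single bonds, to C3, C7 and its methyl group, and C7 bears N2, O6 and the doubly bonded oxygen.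

The two barriers told here count from the separated molecules; in this class two molecules meet at the saddle point; all at B3LYP-D3(BJ)/def2-SVP, geometries and harmonic frequencies too, as ideal gases at 298.15 K and 1 atm each. Zero-point energy, thermal enthalpy and entropy all change on the way up; the first two changes, and minus the temperature times the third, make the electronic barrier a free energy of activation. The electronic barrier of this step, 50.6 kcal/mol, becomes 63.2 kcal/mol in free energy: the correction amounts to +12.6 kcal/mol. Taken alone the entropy term amounts to +13.2 kcal/mol; joining two freely moving molecules into one unit at the saddle point trades translation and rotation for vibration. 65 of this class's steps give a median correction of +12.3 kcal/mol; their middle four fifths span +10.7 kcal/mol to +14.0 kcal/mol; the step told here lies inside that range. On a further step of the class add 12.3 kcal/mol to the electronic barrier and keep a margin of 1.7 kcal/mol: that held in at least four of five counted steps. Tried on this step: 50.6 kcal/mol and 12.3 kcal/mol add up to 62.9 kcal/mol; the calculation gives 63.2 kcal/mol: 0.3 kcal/mol off, inside the margin.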